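A ring of five atoms carries the change in bonding, and the drawn step numbers each of them: `[CH:4]#[N+:8][NH-:7].Brc1ccc(C[C:9]#[CH:6])cc1>>Brc1ccc(C[c:9]2[cH:4][n:8][nH:7][cH:6]2)cc1`. C4, N8 and N7 form a chain in the first molecule, with C4 and N7 at its two ends. C9 and C6 are the two carbons of the triple bond in the second molecule. C9 carries the methylene group with the bromophenyl ring, and C6 carries a hydrogen. The step drawn here, read from left to right, is a 1,3-dipolar cycloaddition of a nitrile imine to an alkyne. C4-C9 and N7-C6 are the two new bonds, and they close a ring with two neighbouring nitrogens.

What has to be known before anyone quotes a barrier for this step? How high does the saddle point stand? Above which starting point? And by which method? An energy needs its terms stated: the level is ωB97M-V/def2-TZVP//B3LYP-D3(BJ)/def2-SVP in the gas phase, the energies are given in electronic energy and a barrier is counted from the separated molecules, unless something else is named. On those terms the calculation arrives at a barrier of 8.7 kcal/mol above the separated molecules, in electronic energy at ωB97M-V/def2-TZVP//B3LYP-D3(BJ)/def2-SVP in the gas phase.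

A sceptic asks next whether the separated molecules are the only place to start. The two partners also form a complex, the minimum at the reactant end of the path, and that minimum is a starting point of its own. The same saddle point then stands at a barrier of 13.5 kcal/mol above the complex of the two partners, in electronic energy at ωB97M-V/def2-TZVP//B3LYP-D3(BJ)/def2-SVP in the gas phase. How far apart do the two zeros lie at the level of the geometries? Counted from the complex of the two partners the barrier in electronic energy at B3LYP-D3(BJ)/def2-SVP in the gas phase is 6.0 kcal/mol higher than counted from the separated molecules. One caution: in a basis of this size each partner borrows the other's basis functions once the two are close, which lowers the complex and the transition state by a few kcal/mol against the separated molecules (basis-set superposition).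

The zero is now named, and the method remains to be examined. The structures stay untouched for this test, and only the energy evaluated on them changes. What does each method return? With the saddle point and the minima on both sides kept as optimised at B3LYP-D3(BJ)/def2-SVP, the barrier in electronic energy above the separated molecules in the gas phase comes to 5.8 kcal/mol at B3LYP-D3(BJ)/def2-SVP, 7.9 kcal/mol at B3LYP-D3(BJ)/def2-TZVP, 10.2 kcal/mol at M06-2X/def2-TZVP, 10.6 kcal/mol at ωB97X-D/def2-TZVP and 8.7 kcal/mol at ωB97M-V/def2-TZVP. What does each move amount to against the level of the geometries? Going from B3LYP-D3(BJ)/def2-SVP to B3LYP-D3(BJ)/def2-TZVP//B3LYP-D3(BJ)/def2-SVP, in electronic energy in the gas phase, raises the barrier, counted from the separated molecules, by 2.1 kcal/mol. In the same way, going from B3LYP-D3(BJ)/def2-SVP to M06-2X/def2-TZVP//B3LYP-D3(BJ)/def2-SVP, in electronic energy in the gas phase, raises the barrier, counted from the separated molecules, by 4.4 kcal/mol. And going from B3LYP-D3(BJ)/def2-SVP to ωB97X-D/def2-TZVP//B3LYP-D3(BJ)/def2-SVP, in electronic energy in the gas phase, raises the barrier, counted from the separated molecules, by 4.8 kcal/mol.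

One question is left: where does the step lead?

The step shows a -103.1 kcal/mol reaction energy between the minima at the two ends of the path, in electronic energy at B3LYP-D3(BJ)/def2-SVP in the gas phase. It also shows a -105.3 kcal/mol reaction energy between the minima at the two ends of the path, in electronic energy at ωB97M-V/def2-TZVP//B3LYP-D3(BJ)/def2-SVP in the gas phase.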